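Let us put the two structures on the board, `C/N=C(\N)C#N` on the left and `C/N=c1/nc1N` on the right, and begin where the forecaster began. The forecaster pictured a single skeletal rearrangement of the open chain into a three-membered ring. With labels the step reads `C/N=[C:9](/[C:1]#[N:7])[NH2:8]>>C/N=[c:9]1/[n:7][c:1]1[NH2:8]`. What the drawing demands is plain. C9-N7 forms and closes a ring of C9, N7 and C1. C9-N8 breaks and N8-C1 forms, so the amino group moves from one carbon to its neighbour. In the reactant C1 and N7 make up the cyano group, and C9 carries the amino nitrogen N8 as well as the imine nitrogen with its methyl group.

Now the reasoning toward the guesses. The forecaster reasoned that the reactant is stabilised by delocalisation of the amino lone pair over the imine and the cyano group, though it was mistaken about the cyano group, which is cross-conjugated, so the lone pair spreads only into the imine. It reasoned that the product gives this up for a small unsaturated ring, and that the triple bond of the cyano group is spent as well. The step should therefore cost a great deal of energy. From that cost the forecaster inferred a transition state that would lie late and would look like the ring. In the forecaster's view the new ring bond would already be fairly short there, while the old bond of the amino nitrogen would be well stretched with that nitrogen bridging the two carbons. For the barrier the forecaster argued that bending the linear cyano group would be costly, and that conjugation would be lost along the way. It thought that the amino lone pair could assist its own shift, but it expected nothing to offset the cost of the ring. The barrier was expected to lie among those of very demanding rearrangements that happen in one act.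

We turn to what the calculation finds, geometry to begin with. The reacting atoms form a ring of four atoms at the saddle point, and the calculation gives 1.63 Å for N8-C1 and 2.53 Å for C9-N7 and 1.91 Å for C9-N8 at the transition state. For reference, the calculation gives a C9-N8 distance of 1.38 Å at the reactant end of the path, and on the other side a C9-N7 distance of 1.40 Å at the product end of the path. The mode that carries the system over the top has a single imaginary frequency of 500i cm-1; within it, C9-N8 makes up 57% of the stretching of the three forming and breaking bonds in the imaginary mode, and C9-N7 makes up 2% of the stretching of the three forming and breaking bonds in the imaginary mode.

How far has each bond come? A word on definitions: charges are IAO charges and bond orders are Wiberg bond orders in the IAO basis, at B3LYP-D3(BJ)/def2-SVP. By that measure C9-N8 has covered 64% of the way to its product bond order at the transition state, while N8-C1 has covered 48% of the way to its product bond order. For the ring closure the calculation says that C9-N7 has covered 7% of the way to its product bond order. Over all of them, the three forming and breaking bonds have made 40% of their change in bond order on average. The cyano bond shows a bond order of 2.24 for C1-N7.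

Then the energies, and the convention for them: energies are given in electronic energy at ωB97M-V/def2-TZVP//B3LYP-D3(BJ)/def2-SVP in the gas phase, unless something else is named, and a barrier is counted from the minimum at the reactant end of the path. The calculation gives an 84.5 kcal/mol barrier in electronic energy above the minimum at the reactant end of the path at ωB97M-V/def2-TZVP//B3LYP-D3(BJ)/def2-SVP in the gas phase. Across the whole step it gives a reaction energy of 32.7 kcal/mol in electronic energy between the minima at the two ends of the path at ωB97M-V/def2-TZVP//B3LYP-D3(BJ)/def2-SVP in the gas phase.

Now we go down the board item by item. On the height of the climb: the blind forecast of 65.0 kcal/mol for the barrier in electronic energy above the minimum at the reactant end of the path at ωB97M-V/def2-TZVP//B3LYP-D3(BJ)/def2-SVP in the gas phase came out 19.5 kcal/mol too low. On the place of the saddle point along the path: the blind forecast that the transition state would be late does not hold: the transition state is early. On the ring-closing distance: the blind forecast of 1.70 Å for C9-N7 at the transition state came out 0.83 Å too short. On the bond that the amino nitrogen leaves: the forecast of 1.90 Å for C9-N8 came out 0.01 Å too short, which counts as a hit.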